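`COC(=O)[N-:5][N+:2](C)=[CH2:8].CN(C)[CH:3]=[CH2:6]`

On the left-hand partner, N5 carries the ester group, a methoxycarbonyl, and a formal negative charge. Its neighbour N2 carries a methyl group and a formal positive charge, and N2 is double-bonded to C8, a methylene end. On the other partner, C3 carries the dimethylamino group and one hydrogen, and C3 is double-bonded to C6, also a methylene end. The step as drawn is `COC(=O)[N-:5][N+:2](C)=[CH2:8].CN(C)[CH:3]=[CH2:6]>>COC(=O)[N:5]1[N:2](C)[CH2:8][C@H:3](N(C)C)[CH2:6]1`.

The step drawn here, read from left to right, is a 1,3-dipolar cycloaddition of an azomethine imine to an alkene.

Comparing the two sides of the drawing, two bonds form: C8-C3 and N5-C6. C8-N2 drops to a single bond, and C3-C6 drops to a single bond. The methylene end of the left-hand partner thus binds the carbon with the dimethylamino group, and the methylene end of the other partner binds the nitrogen with the ester group. The two nitrogens remain bonded to each other. The ester group remains on N5, the methyl group on N2 and the dimethylamino group on C3. The formal charges on N5 and N2 are gone from the drawn product, which holds a five-membered ring. The transition state has the exo shape, with the dimethylamino group as its reference group.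

Energies and bond orders come in from here on. Read every energy as electronic energy at B3LYP-D3(BJ)/def2-SVP in the gas phase unless the sentence names something else, and every barrier as measured from the complex of the two partners. The bond orders are of Wiberg's kind, in the IAO basis.

What are the distances between C8 and C3 and between N5 and C6, and what is the energy, close to the reactant end of the stretch in which these atoms change their bonding? In the calculation, once 3% of the stretch of the path in which the bonds change lies behind, the electronic energy at B3LYP-D3(BJ)/def2-SVP in the gas phase has come to 7.3 kcal/mol above the complex of the two partners; C8-C3 measures 2.81 Å (bond order 0.05), N5-C6 measures 2.61 Å (0.05).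

Where on the path does the transition state lie? The transition state is reached at 50% of the stretch of the path in which the bonds change.

How high does it stand? The climb comes out as a 17.2 kcal/mol barrier at B3LYP-D3(BJ)/def2-SVP in the gas phase, in electronic energy, above the complex of the two partners. Beside it stands a 20.2 kcal/mol barrier at ωB97M-V/def2-TZVP//B3LYP-D3(BJ)/def2-SVP in the gas phase, in electronic energy, above the complex of the two partners.

How far have the two forming bonds come at the transition state, counted by bond order? At the transition state the two forming bonds stand, on average, at 37% of their change in bond order; under 40% counts as early and over 60% as late, so it is early; the per cent of the stretch measures something else, the place on the way. The path runs in one stage.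

How do C8 and C3, and N5 and C6, stand beyond the transition state? Next on the path, once 73% of the stretch of the path in which the bonds change lies behind, the electronic energy at B3LYP-D3(BJ)/def2-SVP in the gas phase has come to 7.2 kcal/mol above the complex of the two partners; C8-C3 measures 1.91 Å (bond order 0.73), N5-C6 measures 1.90 Å (0.68).

The point at 73% of that stretch is not the path's end: its energy stands 38.5 kcal/mol above the minimum at the product end of the path. The step carries a reaction energy of -31.3 kcal/mol at B3LYP-D3(BJ)/def2-SVP in the gas phase, in electronic energy, between the minima at the two ends of the path.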